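In `C[N+:1](C)([O-:4])[CH2:2]/[CH:6]=[CH:9]/C1OCCO1>>C[N:1](C)[O:4][C@@H:9](C1OCCO1)[CH:6]=[CH2:2]` the bonds to make and break are C9-O4, which forms, and C2-N1, which breaks. As drawn, from left to right, this step is a [2,3]-Meisenheimer rearrangement of an allylic amine oxide. The reactant is an amine oxide, neutral overall: N1 carries two methyl groups, the chain carbon C2 and O4, with a formal plus charge on N1 and a formal minus charge on O4. C2 is a methylene group tied to C6, and C6 is double-bonded to C9, with the chain drawn trans across that double bond. C9 carries one hydrogen and a dioxolane ring, joined through the ring carbon that stands between the two ring oxygens. That ring has five members, three carbons and two oxygens. The product is a hydroxylamine ether with no formal charges, in which O4 bridges N1 and C9. C9 is a stereocentre here, drawn with one defined configuration, and it bears O4, C6, the dioxolane ring and a hydrogen. C9-C6 drops to a single bond and C6-C2 rises to a double bond. C2 is now the terminal methylene of a vinyl group on C9.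

The geometries come from B3LYP-D3(BJ)/def2-SVP and stay the same at both levels; each reaction energy is taken between the reactant and the product, each at its lowest located minimum; the comparison is of electronic energies in the gas phase. From B3LYP-D3(BJ)/def2-SVP to B3LYP-D3(BJ)/def2-TZVP this step's reaction energy goes from -16.5 kcal/mol to -12.4 kcal/mol; the shift is +4.1 kcal/mol. In this class, with 91 steps counted, the shift has a median of +3.5 kcal/mol, eight of ten from +2.6 kcal/mol to +4.5 kcal/mol; this step is among those counted and lies inside that span. Given a further step of the class, its reaction energy at B3LYP-D3(BJ)/def2-SVP plus 3.5 kcal/mol stands for the one at B3LYP-D3(BJ)/def2-TZVP, with a margin of 1.0 kcal/mol, as far as that span reaches from the median; the margin tells how well the one level can stand in for the other in this class, not how accurate either is. On this step: -16.5 kcal/mol plus 3.5 kcal/mol gives -13.0 kcal/mol; the value computed at B3LYP-D3(BJ)/def2-TZVP is -12.4 kcal/mol, a gap of 0.6 kcal/mol, inside the margin; without the median shift the two values lie 4.1 kcal/mol apart.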